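How far does the barrier of this step move between two kinds of calculation on one set of geometries, and what should I allow for on a next step of the same class?

Let us begin with the groups on the reacting atoms in the reaction as drawn: `CC[N+:7](=[CH2:5])[O-:9].C[C:1]#[CH:8]>>CC[N:7]1[CH2:5][CH:8]=[C:1](C)[O:9]1`. The step drawn here, read from left to right, is a 1,3-dipolar cycloaddition of a nitrone to an alkyne.

In `[CH2:5]=[N+:7]([O-:9])CC` the nitrogen N7 carries an ethyl group and a formal positive charge, and it stands between two reacting neighbours. One is C5, a methylene end joined to N7 by a double bond, and it bears two hydrogens. The other is O9, joined to N7 by a single bond and carrying a formal negative charge. In `[CH:8]#[C:1]C` the reacting carbons C1 and C8 are joined by a triple bond. C1 bears a methyl group, and C8 bears one hydrogen. The two ends of each partner therefore differ as drawn, and the drawing tells us how they pair up: the methylene carbon C5 meets the hydrogen-bearing C8, and the oxygen O9 meets the methyl-bearing C1.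

Now the bonds. Two bonds form, C5-C8 and O9-C1. C5-N7 drops to a single bond. C8-C1 goes from a triple bond to a double bond. At the saddle point the reacting atoms form a ring of five atoms.

The product, `CC[N:7]1[CH2:5][CH:8]=[C:1](C)[O:9]1`, holds a new ring of five atoms, closed by the two new bonds. In it N7 bears the ethyl group and O9 is bonded to C1, and neither atom carries a formal charge. C5 bears its two hydrogens, and the new ring double bond joins C8, with its hydrogen, to C1, with its methyl group.

Gas phase, electronic energies, barriers from the separated molecules; the geometries come from B3LYP-D3(BJ)/def2-SVP. At B3LYP-D3(BJ)/def2-SVP this step's barrier is 8.8 kcal/mol, at ωB97M-V/def2-TZVP 13.7 kcal/mol: a move by +4.9 kcal/mol. In its class, 194 steps computed alike, the same change comes to +4.8 kcal/mol in the median and to between +3.5 kcal/mol and +5.6 kcal/mol in eight of ten: this step lies inside that span. The barrier at B3LYP-D3(BJ)/def2-SVP with the class's median added came within 1.3 kcal/mol of the barrier at ωB97M-V/def2-TZVP in eight of ten or more of these steps: allow for as much on a next step of the class. For this step the sum is 13.6 kcal/mol and the barrier at ωB97M-V/def2-TZVP 13.7 kcal/mol: 0.1 kcal/mol apart, within the allowance.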